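`C[S:8][O:1][C@H:7](C)[C:2]#[C:5]c1ccccc1`

A methyl group sits on S8, a methyl group and one hydrogen sit on C7, and a phenyl ring sits on C5 in `C[S:8][O:1][C@H:7](C)[C:2]#[C:5]c1ccccc1>>C[S@@:8](=[O:1])[C:5](c1ccccc1)=[C:2]=[CH:7]C`. As drawn, from left to right, this step is a [2,3]-sigmatropic rearrangement of a propargylic sulfenate to an allenyl sulfoxide. In the reactant, a chain runs from S8 through O1 to C7, and C7 is joined to C2, one end of the carbon-carbon triple bond whose other end is C5. C7 has a defined configuration as drawn. In the same step, C5-S8 forms and C7-O1 breaks. At the saddle point the reacting atoms form a ring of five atoms. In the product, O1-S8 rises to a double bond and C2-C7 rises to a double bond, while C5-C2, a triple bond in the reactant, is drawn as a double bond. C2 now stands between two double bonds. S8 now bears the methyl group, O1 and C5, and has a defined configuration as drawn. Barriers from the reactant at its lowest located minimum, in electronic energy, in the gas phase, on geometries optimised at B3LYP-D3(BJ)/def2-SVP. -2.1 kcal/mol: by so much this step's barrier moves from M06-2X/def2-TZVP, 24.0 kcal/mol, to ωB97M-V/def2-TZVP, 21.9 kcal/mol. The class's own record, 138 steps computed alike: a median move of -1.9 kcal/mol, eight of ten from -2.5 kcal/mol to -1.2 kcal/mol: this step lies inside that span. For a next step computed alike expect the barrier at ωB97M-V/def2-TZVP within 0.7 kcal/mol of its barrier at M06-2X/def2-TZVP plus the class's median: eight of ten or more of the counted steps lay inside. Taken as it is, this step's barrier at M06-2X/def2-TZVP misses the one at ωB97M-V/def2-TZVP by 2.1 kcal/mol; the sum with the median, 22.1 kcal/mol, is 0.2 kcal/mol off, within the allowance. This step does not belong to the 138 steps counted.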